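Groups at the reacting atoms first, as drawn in `C[C:9](=[CH2:4])[CH2:3][S:2][C:7]#[N:5]>>C[C:9]([CH2:4][N:5]=[C:7]=[S:2])=[CH2:3]`: C9 carries a methyl group, a double bond to the methylene carbon C4 and a single bond to the methylene carbon C3. C3 has two hydrogens and links C9 to sulfur S2. S2 in turn links C3 to C7, and C7 is the carbon of a cyano group, triply bonded to the terminal nitrogen N5. C4 has two hydrogens and its double bond to C9. The step drawn here, read from left to right, is a [3,3]-sigmatropic rearrangement of an allylic cyanate or thiocyanate to an isocyanate or isothiocyanate. For my own bookkeeping, I split the reactant into two parts: the three carbons C3, C9 and C4, and the three atoms S2, C7 and N5. In the reactant, one bond ties these parts to each other, and that is S2-C3. In this step S2-C3 breaks and N5-C4 forms, a new bond from the terminal nitrogen to the methylene carbon that held the double bond. Four other bonds change order. C7-S2 rises to a double bond, N5-C7 drops to a double bond, C3-C9 rises to a double bond, and C9-C4 drops to a single bond. No hydrogen changes its atom, the methyl group stays on C9, and neither side carries a formal charge. At the saddle point the reacting atoms form a ring of six atoms: C3, S2, C7, N5, C4 and C9. In the product, sulfur is terminal and bears C7 alone, N5 now bears C4 as well as C7, and C3 is now the methylene end of the alkene.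

Counted from the reactant at its lowest located minimum: electronic energies, gas phase, geometries from B3LYP-D3(BJ)/def2-SVP throughout. The barrier of this step: 26.6 kcal/mol at M06-2X/def2-TZVP; 27.4 kcal/mol at ωB97M-V/def2-TZVP; the move, +0.8 kcal/mol. The 165 steps of its class computed alike show -2.2 kcal/mol in the median for that change, eight of ten between -2.8 kcal/mol and -1.1 kcal/mol: this step lies over the upper end of that span. What to allow for on a next step of this class computed alike: 1.1 kcal/mol around the barrier at M06-2X/def2-TZVP with the class's median added, as in eight of ten or more of these steps. Tried on this step: 24.4 kcal/mol expected, 27.4 kcal/mol found at ωB97M-V/def2-TZVP: off by 3.0 kcal/mol, outside the allowance.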